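`[H]/[N:4]=[C:9](/[C:2](N)=[CH:6]\C)[N:7](C)C`

Notes to self on a shift of a dimethylamino group. In the reactant, C9 carries three neighbours: the dimethylamino nitrogen N7, the nitrogen N4, which has one hydrogen and is double-bonded to C9, and C2. C2 in turn has an amino group and is double-bonded to C6, and C6 has a methyl group and one hydrogen.

The step as drawn: `[H]/[N:4]=[C:9](/[C:2](N)=[CH:6]\C)[N:7](C)C>>C[CH:6]([C:2](N)=[C:9]=[NH:4])[N:7](C)C`.

Reading across, N7 ends up on C6 and C9 now sits between two double bonds, one to C2 and one to N4. So N7-C6 forms, N7-C9 breaks, C2-C6 drops to a single bond and C9-C2 rises to a double bond. At the saddle point, four of the labelled atoms, C2, C6, C9 and N7, form a ring, and a bond that is drawn alike on both sides, and changes only in its computed order, lies outside that ring.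

The saddle point and the minima on both sides were optimised at B3LYP-D3(BJ)/def2-SVP, and every other level below is a single point on those structures. How high is this saddle point? Where does the product end of the path lie? And how far do the numbers differ from level to level?

Barriers are counted from the minimum at the reactant end of the path; unless something else is named they are given in electronic energy, in the gas phase, at B3LYP-D3(BJ)/def2-SVP.

The calculation puts this step at a barrier of 65.1 kcal/mol in electronic energy above the minimum at the reactant end of the path at B3LYP-D3(BJ)/def2-SVP in the gas phase. The product end comes with a reaction energy of 30.0 kcal/mol in electronic energy between the minima at the two ends of the path at B3LYP-D3(BJ)/def2-SVP in the gas phase.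

Now for the single points on those geometries, one at a time. First comes the one that keeps the basis set of the optimisation.

On the same geometries, the calculation has a barrier of 65.6 kcal/mol in electronic energy above the minimum at the reactant end of the path at B3LYP/def2-SVP//B3LYP-D3(BJ)/def2-SVP in the gas phase. For the product end, it has a reaction energy of 29.9 kcal/mol in electronic energy between the minima at the two ends of the path at B3LYP/def2-SVP//B3LYP-D3(BJ)/def2-SVP in the gas phase. In electronic energy in the gas phase, the change from B3LYP-D3(BJ)/def2-SVP to B3LYP/def2-SVP//B3LYP-D3(BJ)/def2-SVP moves the barrier, counted from the minimum at the reactant end of the path, by 0.5 kcal/mol, which counts as about the same.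

Next is a single point where functional and basis set both differ from those of the optimisation.

Here the step comes out at a barrier of 65.3 kcal/mol in electronic energy above the minimum at the reactant end of the path at M06-2X/def2-TZVP//B3LYP-D3(BJ)/def2-SVP in the gas phase, and the product end at a reaction energy of 27.4 kcal/mol in electronic energy between the minima at the two ends of the path at M06-2X/def2-TZVP//B3LYP-D3(BJ)/def2-SVP in the gas phase. In electronic energy in the gas phase, the change from B3LYP-D3(BJ)/def2-SVP to M06-2X/def2-TZVP//B3LYP-D3(BJ)/def2-SVP moves the barrier, counted from the minimum at the reactant end of the path, by 0.1 kcal/mol, which counts as about the same.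

The last single point keeps the basis set of the one just before it.

On those geometries the step now stands at a barrier of 64.2 kcal/mol in electronic energy above the minimum at the reactant end of the path at ωB97M-V/def2-TZVP//B3LYP-D3(BJ)/def2-SVP in the gas phase, and the product end comes with a reaction energy of 27.9 kcal/mol in electronic energy between the minima at the two ends of the path at ωB97M-V/def2-TZVP//B3LYP-D3(BJ)/def2-SVP in the gas phase. In electronic energy in the gas phase, the change from B3LYP-D3(BJ)/def2-SVP to ωB97M-V/def2-TZVP//B3LYP-D3(BJ)/def2-SVP moves the barrier, counted from the minimum at the reactant end of the path, by 0.9 kcal/mol, which counts as about the same.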